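Question: how does allene insert into the acyl-oxygen bond of the amino ester, where does the transition state lie along the path, and how high is the barrier?

The reaction is `C=[C:1]=[CH2:4].C[O:8][C:5](=O)CN>>C=[C:1]([O:8]C)[CH2:4][C:5](=O)CN`. In the allene `C=[C:1]=[CH2:4]`, C1 is the central carbon, doubly bonded to the methylene end C4 and to a second, unlabelled methylene end. In the ester `C[O:8][C:5](=O)CN`, C5 is the carbonyl carbon; it carries the carbonyl oxygen, an aminomethyl group and the methoxy oxygen O8, which in turn bears a methyl group. In the product `C=[C:1]([CH2:4][C:5](=O)CN)[O:8]C`, C4 is a methylene group between C1 and a ketone carbon C5, and O8 sits on C1 with its methyl group. Two bonds form, C4-C5 and C1-O8. One bond, C5-O8, breaks. C4-C1 drops to a single bond. The reacting atoms C1, C4, C5 and O8 make up a ring of four atoms at the transition state.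

From the structures, the forecaster reasoned that an uncatalysed insertion of a neutral pi bond into a strong sigma bond through such a ring should be costly. The forecaster pictured C4 as the nucleophilic end and C5 as the electrophilic partner, so that the carbon-carbon contact would come first and would leave cationic character on C1. It reasoned that this C1 would draw O8 over while the oxygen was still attached to C5, so that C1-O8 would change before C5-O8. The path was expected to run in two stages, carbon-carbon bonding and then oxygen transfer. The forecaster judged the reaction close to thermoneutral and therefore expected a central transition state.

Now the path itself. For everything below, the level is B3LYP-D3(BJ)/def2-SVP in the gas phase and the energies are given in electronic energy, unless something else is named; a barrier is counted from the complex of the two partners, and bond orders are Wiberg bond orders in the IAO basis. The place to look at the reactant end is the four-atom ring, with its two open contacts and the ester bond: 2% into the stretch of the path in which the bonds change, the electronic energy at B3LYP-D3(BJ)/def2-SVP in the gas phase stands at 24.3 kcal/mol above the complex of the two partners; C4-C5 is 2.33 Å long (bond order 0.07), C1-O8 is 2.35 Å long (0.02), C5-O8 is 1.39 Å long (0.99).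

What does the top of the climb cost? The saddle point stands for a barrier of 53.1 kcal/mol in electronic energy above the complex of the two partners at B3LYP-D3(BJ)/def2-SVP in the gas phase, and a single-point energy on the same geometry yields a barrier of 55.8 kcal/mol in electronic energy above the complex of the two partners at ωB97M-V/def2-TZVP//B3LYP-D3(BJ)/def2-SVP in the gas phase. On the height, the blind forecast of 45.0 kcal/mol for the barrier in electronic energy above the complex of the two partners at B3LYP-D3(BJ)/def2-SVP in the gas phase lies 8.1 kcal/mol under the calculated value.

Where on the path does that top lie? In the calculation, the transition state comes at 36% of the stretch of the path in which the bonds change. The blind forecast that the transition state would be central holds: judged by how far the bond changes have come, the transition state is central.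

How are the three bonds spread over the path? Each has its own mark: C4-C5 is half changed at 36% of the stretch of the path in which the bonds change, C1-O8 is half changed at 47% of that stretch, and C5-O8 is half changed at 42% of that stretch. Turning to the sequence of the two bonds at oxygen: the blind forecast that C1-O8 would change before C5-O8 along the path stays open: the calculation does not settle it. As to the shape of the path, the forecast that the path would run in two stages does not hold: the path runs in one stage.

What remains is the product end, where the thing to inspect is the oxygen between its old and its new carbon, and the new carbon-carbon link beside it: 77% into the stretch of the path in which the bonds change, the electronic energy at B3LYP-D3(BJ)/def2-SVP in the gas phase stands at 8.6 kcal/mol above the complex of the two partners; C4-C5 is 1.59 Å long (bond order 0.90), C1-O8 is 1.49 Å long (0.90), C5-O8 is 1.97 Å long (0.19).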